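`CCC(=O)[C:7]1=[C:8](C)[CH2:6][S@@:4](=O)[O:1][CH2:5]1`

Notes to self on the sultine with the ketone arm. The ring is six-membered: C7, C8, C6, S4, O1, C5, in that order around. C7 carries an ethyl ketone group and is joined by the ring double bond to C8, which carries a methyl group. C6 is a methylene group between C8 and S4. C5 is a methylene group between C7 and O1. S4 carries, besides O1, a second oxygen outside the ring, doubly bonded, and it is drawn with a defined configuration. Each of the two methylene carbons has one carbon of the ring double bond on one side and one atom of the sulfur-oxygen unit on the other.

The reaction as drawn: `CCC(=O)[C:7]1=[C:8](C)[CH2:6][S@@:4](=O)[O:1][CH2:5]1>>CCC(=O)[C:7]([C:8](C)=[CH2:6])=[CH2:5].O=[S:4]=[O:1]`. The step drawn here, read from left to right, is a retro-hetero-Diels-Alder loss of sulfur dioxide from a sultine to a diene.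

Reading the two sides against each other: two bonds break, C6-S4 and C5-O1. C8-C7 drops to a single bond. C6-C8 rises to a double bond, C7-C5 rises to a double bond too, and O1-S4 rises to a double bond as well. On the right, C5 and C6 are the methylene ends of the open chain, the ketone group stays on C7, the methyl group stays on C8, and S4 leaves with both its oxygens as sulfur dioxide.

Conventions for these notes. Energies are given in electronic energy at B3LYP-D3(BJ)/def2-SVP in the gas phase and a barrier is counted from the minimum at the reactant end of the path, unless something else is named. By bond order is meant the Wiberg bond order in the IAO basis, by charge the IAO charge.

Start with the two bonds at the methylene carbons, C6-S4 and C5-O1. 3% into the stretch of the path in which the bonds change, the electronic energy at B3LYP-D3(BJ)/def2-SVP in the gas phase stands at 3.1 kcal/mol above the minimum at the reactant end of the path; C6-S4 is 1.99 Å long (bond order 0.72), C5-O1 is 1.48 Å long (0.88).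

Do C5-O1 and C6-S4 change together or one after the other? Along the path C5-O1 and C6-S4 change together. Bond by bond, C5-O1 is half changed at 38% of the stretch of the path in which the bonds change, and C6-S4 is half changed at 39% of that stretch. Along the path the bonds change in one stage.

Where does the transition state lie? 41% of the stretch of the path in which the bonds change lies before the transition state. And how far have the two breaking bonds changed at that point? At the transition state the two breaking bonds stand, on average, at 54% of their change in bond order; under 40% counts as early and over 60% as late, so it is central; the per cent of the stretch measures something else, the place on the way. How high is it? The climb comes to a barrier of 15.6 kcal/mol in electronic energy above the minimum at the reactant end of the path at B3LYP-D3(BJ)/def2-SVP in the gas phase. Beside that stands a barrier of 20.1 kcal/mol in electronic energy above the minimum at the reactant end of the path at ωB97M-V/def2-TZVP//B3LYP-D3(BJ)/def2-SVP in the gas phase.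

Now the atoms to look at are C6 and C5 again, beyond the transition state. 98% into the stretch of the path in which the bonds change, the electronic energy at B3LYP-D3(BJ)/def2-SVP in the gas phase stands at 7.4 kcal/mol above the minimum at the reactant end of the path; C6-S4 is 2.75 Å long (bond order 0.10), C5-O1 is 2.66 Å long (0.05). For the whole step the calculation gives a reaction energy of 5.5 kcal/mol in electronic energy between the minima at the two ends of the path at B3LYP-D3(BJ)/def2-SVP in the gas phase.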